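`CN(C)C(=O)C[C@:1]1([N:2](C)C)[N:9]=[N:7]1`

C1 stands in a three-membered ring with N9 and N7, and the drawing joins those two nitrogens by a double bond. Outside the ring, C1 carries two substituents: a dimethylamino group, attached through N2, and a methylene carbon that leads on to a dimethylamide group. The whole step is drawn as `CN(C)C(=O)C[C@:1]1([N:2](C)C)[N:9]=[N:7]1>>CN(C)C(=O)C[C:1][N:2](C)C.[N:9]#[N:7]`.

The step drawn here, read from left to right, is a loss of dinitrogen from a diazirine to a carbene.

What has to change? Two bonds break, C1-N9 and C1-N7. The two nitrogens leave as `N#N`, with a triple bond between them as drawn, and C1 stays behind in `C[N:2](C)[C:1]CC(=O)N(C)C` with two neighbours, N2 and the methylene carbon. Both ring bonds to C1 are single as drawn, and the ring looks the same from either nitrogen. Do they stretch to the same extent on the way out?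

In the reactant the two are close in the drawing and in the calculation: the optimised structure has C1-N9 at 1.49 Å at the reactant end of the path and C1-N7 at 1.46 Å. The transition state has C1-N9 at 1.97 Å and C1-N7 at 1.64 Å at the transition state.

How far has each bond come in terms of bonding? The charges are IAO charges and the bond orders are of Wiberg's kind, in the IAO basis, at B3LYP-D3(BJ)/def2-SVP. The transition state carries a bond order of 0.52 for C1-N9 at the transition state and a bond order of 0.78 for C1-N7. C1-N9 has made 42% of its change in bond order, and C1-N7 has made 19% of its change in bond order. C1-N9 is further along than C1-N7 at the transition state.

Where does this point lie between the two ends? The two breaking bonds have made 30% of their change in bond order on average at the transition state, and this is an early transition state. How many stages does the path have? The path has a single stage.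

What is happening at the bonds next to the ring carbon? The computed structure of the transition state has a bond order of 2.21 for N9-N7 at the transition state and a bond order of 1.35 for C1-N2.

And the charge on the carbon that is leaving its ring? The reactant end has 0.24 e on C1 at the reactant end of the path, and the calculation places 0.08 e on C1 at the transition state.

Now the energy. Unless something else is named, an energy here is an electronic energy at ωB97M-V/def2-TZVP on geometries from B3LYP-D3(BJ)/def2-SVP in the gas phase, and a barrier is counted from the reactant at its lowest located minimum. How high is the climb to this transition state? The calculation arrives at a barrier of 18.9 kcal/mol in electronic energy above the reactant at its lowest located minimum at ωB97M-V/def2-TZVP//B3LYP-D3(BJ)/def2-SVP in the gas phase.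

Does a surrounding continuum alter that climb? Going from the gas phase to the SMD (solvation model based on density) continuum model of acetonitrile at B3LYP-D3(BJ)/def2-SVP, in electronic energy, lowers the barrier, counted from the reactant at its lowest located minimum, by 1.1 kcal/mol.

Where does the step end, once the two product molecules stand apart? The calculation closes the step with a -22.7 kcal/mol reaction energy in electronic energy between the separate, relaxed molecules of the two sides at ωB97M-V/def2-TZVP//B3LYP-D3(BJ)/def2-SVP in the gas phase.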